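Student: In `C/[C:5](N)=[CH:3]\C[C:2](=O)[CH:4](C)C>>C[C:5](N)([CH:3]1C[C:2]1=O)[CH:4](C)C`, what happens to which bond, where along the way, and how high is the climb?

Tutor: Start with what the drawing shows. The reactant is `C/[C:5](N)=[CH:3]\C[C:2](=O)[CH:4](C)C`. C5 carries an amino group and a methyl group and is drawn with a double bond to C3. C3 is joined through a methylene group to the carbonyl carbon C2. On the other side of C2 sits C4, the central carbon of an isopropyl group. In the product `C[CH:4](C)[C:5](C)(N)[CH:3]1C[C:2]1=O`, C3, the methylene carbon and C2 make up a three-membered ring that still holds the carbonyl group. C5 has become a saturated carbon with the amino group, the methyl group and the isopropyl group on it. So C2-C3 forms, C4-C5 forms, C4-C2 breaks, and C5-C3 drops to a single bond. The reacting atoms C2, C3, C5 and C4 form a ring of four atoms at the transition state.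

Someone who saw only these structures made a forecast, and its reasoning is worth hearing. The forecaster reasoned that the amino group on C5 would make C3 nucleophilic, so that C3 should reach for C2 to begin with. It reasoned that C4 would have cause to migrate only once that polarisation existed. The forecaster therefore pictured a path through one transition state that would run in two stages, ring closure and then the shift of the isopropyl group. Within the shift, the forecaster expected C4 to pull away from C2 before it could come within bonding reach of C5. The forecaster thought the product would lie well above the reactant, so that the transition state should come late and look like the product. Breaking an unactivated carbon-carbon bond with help from only one amino group should, it judged, cost a good deal of energy.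

Now follow the path itself. Two conventions: barriers are counted from the minimum at the reactant end of the path; unless something else is named they are given in electronic energy, in the gas phase, at B3LYP-D3(BJ)/def2-SVP; and the bond orders are of Wiberg's kind, in the IAO basis.

Look at the point near the start of the stretch and ask where C3 stands relative to C2, and where C4 stands relative to both of its partners: at 2% of the stretch of the path in which the bonds change the electronic energy at B3LYP-D3(BJ)/def2-SVP in the gas phase is 39.9 kcal/mol above the minimum at the reactant end of the path, with C4-C5 at 2.97 Å (bond order 0.00), C2-C3 at 2.09 Å (0.14), C4-C2 at 1.59 Å (0.93).

The next thing to look at is the top of the path, with the same three bonds in view. In the calculation, at 51% of that stretch the energy is 91.6 kcal/mol, with C4-C5 at 2.57 Å (bond order 0.25), C2-C3 at 1.53 Å (0.81), C4-C2 at 2.18 Å (0.37). This point is the transition state.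

How high is it? The path's own level yields a barrier of 91.6 kcal/mol in electronic energy above the minimum at the reactant end of the path at B3LYP-D3(BJ)/def2-SVP in the gas phase. A second level on the same geometry gives a barrier of 97.6 kcal/mol in electronic energy above the minimum at the reactant end of the path at ωB97M-V/def2-TZVP//B3LYP-D3(BJ)/def2-SVP in the gas phase. On the height, the blind forecast of 48.0 kcal/mol for the barrier in electronic energy above the minimum at the reactant end of the path at B3LYP-D3(BJ)/def2-SVP in the gas phase was 43.6 kcal/mol too low.

Do the two new bonds change at one time? For these two the computed bond orders show that along the path C4-C5 lags behind C2-C3. For the migrating carbon and its two partners, the blind forecast that C4-C2 would change before C4-C5 along the path has the numbers leaning in its favour: they put C4-C2 ahead, though not by enough on every measure for a firm call.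

The forecast that the path would run in two stages does not hold: the path has a single stage.

Regarding the place of the saddle point, the forecast that the transition state would be late does not hold: judged by how far the bond changes have come, the transition state is central.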